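We begin with the ring of five reacting atoms at the transition state: three nitrogens and two carbons, closing on one another. Let us put the two partners on the board, `CS(=O)(=O)[N:5]=[N+:1]=[N-:4]` and `CO[C:8](OC)=[CH2:7]`, and read the labels aloud. N5 carries the methylsulfonyl group, N1 stands in the middle of the nitrogen chain and N4 is the terminal nitrogen. On the other molecule, C8 carries two methoxy groups and C7 is a methylene end.

Each end of the nitrogen chain has to find a carbon, and there are two ways of pairing them. One pairing is `CS(=O)(=O)[N:5]=[N+:1]=[N-:4].CO[C:8](OC)=[CH2:7]>>CO[C:8]1(OC)[N:4]=[N:1][N:5](S(C)(=O)=O)[CH2:7]1`. Here N5-C7 forms and N4-C8 forms, and the substituted carbon, C8, ends up on the terminal nitrogen. The other pairing is `CS(=O)(=O)[N:5]=[N+:1]=[N-:4].CO[C:8](OC)=[CH2:7]>>CO[C:8]1(OC)[N:5](S(C)(=O)=O)[N:1]=[N:4][CH2:7]1`. Here N5-C8 forms and N4-C7 forms, and C8 ends up on the substituted nitrogen, N5. In each product, C7-C8 drops to a single bond and N5-N1 drops to a single bond. The starting structures are the same on both sides of the fork.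

What do we want to know? How far has each new bond come when the system reaches its transition state? How high is each barrier? And within each transition state, do the two new bonds keep level with each other?

We need one convention on the board before we talk about progress: the bond orders are of Wiberg's kind, in the IAO basis, at B3LYP-D3(BJ)/def2-SVP.

We follow the path with the substituted carbon at the terminal nitrogen to its saddle point, where N5 reaches for C7 and N4 reaches for C8. The optimised structure there has lengths of 2.08 Å for N5-C7 and 2.20 Å for N4-C8 at the transition state of the substituted carbon at terminal nitrogen path. In terms of bond order, N5-C7 has covered 40% of the way to its product bond order, and N4-C8 has covered 34% of the way to its product bond order.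

Now we go back to the two partners and take the other fork, where N5 meets C8 and N4 meets C7. In the calculation, the saddle point of the path with the substituted carbon at the substituted nitrogen has lengths of 2.67 Å for N5-C8 and 2.16 Å for N4-C7 at the transition state of the substituted carbon at substituted nitrogen path. Read the same way, N5-C8 has covered 9% of the way to its product bond order, and N4-C7 has covered 34% of the way to its product bond order.

We have two geometries on the board. We turn to the energies, with one convention written beside them: energies are given in electronic energy at ωB97M-V/def2-TZVP//B3LYP-D3(BJ)/def2-SVP in the gas phase and a barrier is counted from the separated molecules, unless something else is named.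

How high is each barrier? Setting the two paths side by side, going from the substituted carbon at substituted nitrogen path to the substituted carbon at terminal nitrogen path raises the barrier in electronic energy above the separated molecules at ωB97M-V/def2-TZVP//B3LYP-D3(BJ)/def2-SVP in the gas phase by 17.9 kcal/mol, from 9.7 kcal/mol to 27.6 kcal/mol. As for the verdict, the substituted carbon at substituted nitrogen path is favoured over the substituted carbon at terminal nitrogen path, of the paths computed.

What about the two product rings? Comparing them, the reaction energy in electronic energy between the separate, relaxed molecules of the two sides at ωB97M-V/def2-TZVP//B3LYP-D3(BJ)/def2-SVP in the gas phase on the substituted carbon at substituted nitrogen path, -27.8 kcal/mol, is higher than that on the substituted carbon at terminal nitrogen path, -29.9 kcal/mol.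

Back to the transition states, one question at a time. Where do they sit along their paths? Here the calculation is plain: the transition state is early in both paths.

Next we look at the two new bonds inside each structure. On the terminal side, N4-C8 at the transition state of the substituted carbon at terminal nitrogen path, 2.20 Å, is longer than N5-C7, 2.08 Å. On the substituted side, N4-C7 at the transition state of the substituted carbon at substituted nitrogen path, 2.16 Å, is shorter than N5-C8, 2.67 Å. With the progress figures beside those lengths, at the transition state of the substituted carbon at substituted nitrogen path, N4-C7 is further along than N5-C8.

We close on the geometry's own level, where the barrier in electronic energy above the separated molecules at B3LYP-D3(BJ)/def2-SVP in the gas phase on the substituted carbon at terminal nitrogen path, 18.1 kcal/mol, is higher than that on the substituted carbon at substituted nitrogen path, 0.7 kcal/mol.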